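`[H]/[N:3]=[C:5](\C)N.[H]/N=[CH:8]/[N:4](N)N`

Take a ring of four atoms, N3, C5, C8 and N4: this is where the bonds change at the saddle point of today's step, `[H]/[N:3]=[C:5](\C)N.[H]/N=[CH:8]/[N:4](N)N>>[H]/N=[CH:8]/[C:5](C)(N)[NH:3][N:4](N)N`. What can you read off the structures? In `[H]/[N:3]=[C:5](\C)N`, N3 carries a double bond to C5, and C5 also holds a methyl group and an amino group. In `[H]/N=[CH:8]/[N:4](N)N`, C8 is bonded to N4, and N4 carries two amino groups. Now look at the product, `[H]/N=[CH:8]/[C:5](C)(N)[NH:3][N:4](N)N`. C8 stands on C5 there, so C5-C8 forms. N4 stands on N3, so N3-N4 forms. C8 has parted from N4, so N4-C8 breaks, and C5-N3 drops to a single bond.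

Where does the geometry come from? The saddle point and the minima on both sides were optimised at B3LYP-D3(BJ)/def2-SVP, and every other level here is a single point on those geometries. So two questions are open: how high is the barrier at the geometry's own level, and what do the other levels give for this same saddle point? Let us fix the convention: the level is B3LYP-D3(BJ)/def2-SVP in the gas phase and the energies are given in electronic energy, unless something else is named; a barrier is counted from the separated molecules. For the step in front of you, the calculation gives a barrier of 76.1 kcal/mol in electronic energy above the separated molecules at B3LYP-D3(BJ)/def2-SVP in the gas phase.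

Now turn to M06-2X/def2-TZVP. What comes out for this saddle point? Single points on those same geometries yield a barrier of 87.3 kcal/mol in electronic energy above the separated molecules at M06-2X/def2-TZVP//B3LYP-D3(BJ)/def2-SVP in the gas phase. In electronic energy in the gas phase, the change from B3LYP-D3(BJ)/def2-SVP to M06-2X/def2-TZVP//B3LYP-D3(BJ)/def2-SVP raises the barrier, counted from the separated molecules, by 11.2 kcal/mol.

And ωB97M-V/def2-TZVP? Here the calculation arrives at a barrier of 85.5 kcal/mol in electronic energy above the separated molecules at ωB97M-V/def2-TZVP//B3LYP-D3(BJ)/def2-SVP in the gas phase. In electronic energy in the gas phase, the change from B3LYP-D3(BJ)/def2-SVP to ωB97M-V/def2-TZVP//B3LYP-D3(BJ)/def2-SVP raises the barrier, counted from the separated molecules, by 9.4 kcal/mol.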